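`C[C:8]1=[C:3](C(=O)C(F)(F)F)[N:4](C)[C:7](=[O:9])[C:2]1=O`

A: Start with the drawing. The reactant has a five-membered ring. Going round it, one meets C8, C3, N4, C7 and C2. C8 carries a methyl group, C3 carries a trifluoroacetyl group and N4 carries a methyl group. C8 and C3 are joined by a double bond. C7 and C2 are neighbouring carbonyl carbons, and O9 is the oxygen on C7.

B: So C7 sits between the ring nitrogen and the other carbonyl carbon?

A: Yes, it is bonded to N4 and to C2. The step as drawn: `C[C:8]1=[C:3](C(=O)C(F)(F)F)[N:4](C)[C:7](=[O:9])[C:2]1=O>>C[C:8](/[C:3](C(=O)C(F)(F)F)=[N:4]/C)=[C:2]=O.[C-:7]#[O+:9]`.

B: What name goes with that?

A: As drawn, from left to right, this step is a loss of carbon monoxide from a pyrrole-2,3-dione to an imidoylketene.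

B: Then go through the bonds on the drawing. What leaves, and what stays behind?

A: N4-C7 breaks and C7-C2 breaks, so C7 leaves the ring with O9 as `[C-:7]#[O+:9]`. C7-O9 goes from the drawn double bond to the triple bond of carbon monoxide. The four ring atoms left behind open into a chain, `C/[N:4]=[C:3](\C(=O)C(F)(F)F)[C:8](C)=[C:2]=O`. In that chain N4-C3 rises to a double bond, C2-C8 rises to a double bond and C8-C3 drops to a single bond. The methyl group on C8, the trifluoroacetyl group on C3 and the methyl group on N4 all stay in place on the chain.

B: What would one expect from the structures alone? Take the two breaking bonds first.

A: The forecaster reasoned that C7-C2 should be the weak link of the ring, a bond joining two carbonyl carbons. The forecaster thought that N4-C7 would be the stronger bond, an amide bond strengthened by donation from the nitrogen lone pair. It reasoned that C7-C2 would therefore stretch and break before N4-C7.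

B: And the shape of the path, with two cleavages to fit in?

A: The forecaster pictured the two cleavages as staggered, so it expected a path in two stages through one transition state.

B: Where would that transition state sit, and how high?

A: The forecaster argued that losing carbon monoxide would be electronically uphill, and that the transition state would therefore be central. The forecaster expected this ring to need strong heating to shed carbon monoxide, and it guessed a barrier on that ground.

B: Let us walk the path, then. What are the conventions for the numbers?

A: For the energies, the level is B3LYP-D3(BJ)/def2-SVP in the gas phase and the energies are given in electronic energy, unless something else is named; a barrier is counted from the minimum at the reactant end of the path. By bond order is meant the Wiberg bond order in the IAO basis, by charge the IAO charge.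

B: Go straight to the summit. What do the two ring bonds at C7 look like there?

A: 58% into the stretch of the path in which the bonds change, the electronic energy at B3LYP-D3(BJ)/def2-SVP in the gas phase stands at 50.0 kcal/mol above the minimum at the reactant end of the path; N4-C7 is 2.11 Å long (bond order 0.29), C7-C2 is 2.24 Å long (0.26).

B: Where does that put the transition state?

A: The transition state lies at 58% of the stretch of the path in which the bonds change.

B: And how high is the climb?

A: The calculation gives a barrier in electronic energy above the minimum at the reactant end of the path at B3LYP-D3(BJ)/def2-SVP in the gas phase that comes to 50.0 kcal/mol. Beside it stands a barrier in electronic energy above the minimum at the reactant end of the path at ωB97M-V/def2-TZVP//B3LYP-D3(BJ)/def2-SVP in the gas phase that comes to 46.5 kcal/mol.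

B: Set the height against the forecast.

A: On the height, the blind forecast of 35.0 kcal/mol for the barrier in electronic energy above the minimum at the reactant end of the path at B3LYP-D3(BJ)/def2-SVP in the gas phase came out 15.0 kcal/mol too low.

B: And the place of the summit on the path?

A: The blind forecast that the transition state would be central does not hold: judged by how far the bond changes have come, the transition state is late.

B: Do N4-C7 and C7-C2 go together or one after the other?

A: N4-C7 reaches half of its change at 38% of the stretch of the path in which the bonds change, and C7-C2 reaches half of its change at 45% of that stretch. The sequence: the blind forecast that C7-C2 would change before N4-C7 along the path has these numbers leaning against it: they put N4-C7 ahead, though not by enough on every measure for a firm call.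

B: What of the overall form of the path?

A: The forecast that the path would run in two stages does not hold: along the path the bonds change in one stage.

B: Now pass the summit and go to the last point of the stretch in which the bonds change. What has become of the two bonds at C7?

A: 97% into the stretch of the path in which the bonds change, the electronic energy at B3LYP-D3(BJ)/def2-SVP in the gas phase stands at 45.7 kcal/mol above the minimum at the reactant end of the path; N4-C7 is 2.49 Å long (bond order 0.11), C7-C2 is 2.75 Å long (0.04). The point at 97% of that stretch is not the path's end: its energy stands 5.7 kcal/mol above the minimum at the product end of the path. The whole step carries a reaction energy in electronic energy between the minima at the two ends of the path at B3LYP-D3(BJ)/def2-SVP in the gas phase that comes to 40.0 kcal/mol. On the same geometries the more reliable ωB97M-V/def2-TZVP gives this step a reaction energy of +29.6 kcal/mol.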